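What does the step `CO[C:4]1=[CH:3][CH2:1][S:2](=O)(=O)[CH2:8][CH:7]=[CH:5]1>>CO/[C:4]([CH:3]=[CH2:1])=[CH:5]/[CH:7]=[CH2:8].O=[S:2]=O` do to the bonds C1-S2 and C8-S2, and what barrier does it have?

The step drawn here, read from left to right, is a cheletropic loss of sulfur dioxide from a 2,7-dihydrothiepine 1,1-dioxide to a hexa-1,3,5-triene whose middle double bond is cis along the chain.

C1-S2 and C8-S2 have to break, and no bond has to be made between atoms that were apart. The reactant `CO[C:4]1=[CH:3][CH2:1][S:2](=O)(=O)[CH2:8][CH:7]=[CH:5]1` is a seven-membered ring of S2 and six carbons, running through C1, C3, C4, C5, C7 and C8. S2 bears two oxo oxygens and is bonded to the methylene carbons C1 and C8. C3-C4 and C5-C7 are the ring's double bonds, joined through the single bond C4-C5. C4 bears a methoxy group, and C3, C5 and C7 each bear one hydrogen. As the ring opens, C1-C3, C4-C5 and C7-C8 each rise to a double bond, while C3-C4 and C5-C7 each drop to a single bond. The open chain `[CH2:8]=[CH:7]/[CH:5]=[C:4](\[CH:3]=[CH2:1])OC` ends in the methylene carbons C1 and C8, each now bonded to one carbon alone, and S2 leaves as `O=S=O`, bonded to its two oxygens alone.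

Electronic energies in the gas phase, barriers from the reactant at its lowest located minimum; both levels on geometries from B3LYP-D3(BJ)/def2-SVP. This step's barrier is 19.6 kcal/mol at B3LYP-D3(BJ)/def2-SVP and 24.7 kcal/mol at B3LYP-D3(BJ)/def2-TZVP: it moves by +5.1 kcal/mol. For that change the class's median is +4.9 kcal/mol over 109 steps computed alike; eight of ten lie between +4.3 kcal/mol and +5.3 kcal/mol; this step lies inside that span. For a next step of this class computed alike, add the class's median to its barrier at B3LYP-D3(BJ)/def2-SVP and allow 0.6 kcal/mol either way for the barrier at B3LYP-D3(BJ)/def2-TZVP: in the class itself that held for eight of ten or more of the steps. This step's own barriers, 19.6 kcal/mol at B3LYP-D3(BJ)/def2-SVP and 24.7 kcal/mol at B3LYP-D3(BJ)/def2-TZVP, differ by 5.1 kcal/mol; the class's median added gives a sum of 24.5 kcal/mol, 0.2 kcal/mol away: within the allowance. This step is one of the 109 steps counted. With the geometries unchanged, a better level, ωB97M-V/def2-TZVP, gives this step a barrier of 37.1 kcal/mol.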